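`C=CC[N+:9](=[CH2:4])[O-:5].C[C:1](C(F)(F)F)=[CH2:2]>>C=CC[N:9]1[CH2:4][CH2:2][C@:1](C)(C(F)(F)F)[O:5]1`

`C=CC[N+:9](=[CH2:4])[O-:5].CO[C:1](C)=[CH2:2]>>C=CC[N:9]1[CH2:4][CH2:2][C@@:1](C)(OC)[O:5]1`

The two reactions drawn here belong to one class: read from left to right, each is a 1,3-dipolar cycloaddition of a nitrone to an alkene.

One change separates the two drawings: the group on C1 of the alkene is a trifluoromethyl group in the trifluoromethyl member and a methoxy group in the methoxy member. In the trifluoromethyl member a carbon of that group is attached to C1; in the methoxy member an oxygen is. Either way, the group sits directly on a reacting atom, one that takes on a new bond. The nitrone is the same molecule in both: N9 carries a formal plus charge, an allyl group and a double bond to the methylene carbon C4, and O5 on N9 carries the formal minus charge. The double bond of the allyl group stays untouched. In the alkene partner, C2 is a bare methylene end double-bonded to C1, and C1 also bears a methyl group. The bond changes are the same for both members. C4-C2 forms. O5-C1 forms. No bond breaks as drawn: C4-N9 drops to a single bond, and C2-C1 drops to a single bond. Each product is a saturated five-membered ring, its atoms in sequence N9, C4, C2, C1, O5, with no formal charges left. The allyl group stays on N9. C1 is now a stereocentre carrying O5, C2, the methyl group and the varied group.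

No lower barrier is named where the two lie within 1.0 kcal/mol; for either member a barrier is the height above the separated molecules; the numbers compared are barriers at B3LYP-D3(BJ)/def2-SVP in the gas phase; one set of geometries, from B3LYP-D3(BJ)/def2-SVP, serves both kinds of energy, and the harmonic frequencies come from there too; a free energy here means 298.15 K and an ideal gas at 1 atm for every molecule; two freely moving molecules have become one body at the saddle point, which trades translation and rotation for vibration, and the free energy counts this trade where the electronic energy does not.

In electronic energy the calculation gives 2.7 kcal/mol for the trifluoromethyl member and 6.5 kcal/mol for the methoxy member; between the two lies a gap of 3.8 kcal/mol, the trifluoromethyl member being the lower.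

For the trifluoromethyl member the barrier in free energy is 17.3 kcal/mol, for the methoxy member it is 20.8 kcal/mol; the trifluoromethyl member's is the lower by 3.5 kcal/mol.

The trifluoromethyl member's barrier moves by +14.6 kcal/mol from electronic energy to free energy, the methoxy member's by +14.3 kcal/mol; the methoxy member's barrier less the trifluoromethyl member's makes a gap of +3.8 kcal/mol before the change and of +3.5 kcal/mol after, a move of 0.3 kcal/mol.

Among 161 counted pairs that 208 reactions of the class form, a single barrier moves by a median of 14.5 kcal/mol, the gap of a pair by a median of 0.5 kcal/mol, signs left aside; eight of ten gaps keep within 0.8 kcal/mol; counted over the 97 pairs whose gap is called in electronic energy: the same order in free energy in 80, the other order in none, too close to call in 17; this pair is among those counted.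

For a further pair of this class, the gap in free energy is usually found within 0.8 kcal/mol of the gap in electronic energy; against a gap's 0.5 kcal/mol, a barrier's own median move is 14.5 kcal/mol: twice as much or more; these numbers are on the change of the kind of energy alone, not on how true the harmonic treatment is.

For this pair the gap's move is 0.3 kcal/mol: within the 0.8 kcal/mol of eight in ten; the trifluoromethyl member has the lower barrier in electronic energy and in free energy alike: the order holds.

How often such an estimate holds was counted on some computed cases of the class; for further cases it may hold less often.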